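`CC(C)C[C:7]([C:4](C)=[O:6])=[C:9]=[O:3].C[C:1]#[CH:10]>>CC(C)C[c:7]1[c:4](C)[o:6][c:1](C)[cH:10][c:9]1=[O:3]`

`CC(C)C[C:7]([C:4](C)=[O:6])=[C:9]=[O:3].CO[C:1]#[CH:10]>>CO[c:1]1[o:6][c:4](C)[c:7](CC(C)C)[c:9](=[O:3])[cH:10]1`

Taken from left to right as drawn, each of the two reactions is a [4+2] cycloaddition of an alpha-oxoketene with an alkyne to a 4H-pyran-4-one.

The methyl member and the methoxy member have one left-hand partner in common, `CC(C)C[C:7]([C:4](C)=[O:6])=[C:9]=[O:3]`. In this molecule, C7 is double-bonded to C9, which is double-bonded to O3, and C7 is single-bonded to the ketone carbon C4, which is double-bonded to O6. The other left-hand partner in each member is a terminal alkyne, `C[C:1]#[CH:10]` in the methyl member and `CO[C:1]#[CH:10]` in the methoxy member, with a triple bond C1-C10 and a hydrogen on C10. On the right-hand side of each member stands a single molecule, `CC(C)C[c:7]1[c:4](C)[o:6][c:1](C)[cH:10][c:9]1=[O:3]` in the methyl member and `CO[c:1]1[o:6][c:4](C)[c:7](CC(C)C)[c:9](=[O:3])[cH:10]1` in the methoxy member, with a six-membered ring of one oxygen atom and five carbon atoms. O6-C1 forms between the former ketone oxygen and the alkyne carbon C1, and C9-C10 forms between the former ketene carbon C9 and the alkyne carbon C10. O6-C4 drops to a single bond, C7-C9 drops to a single bond, C4-C7 rises to a double bond, and C1-C10 drops from a triple to a double bond. The one changed group stands on C1: a methyl group in the methyl member, and a methoxy group, attached through its oxygen, in the methoxy member. On both sides it sits directly on an atom whose bonds change: on the left-hand side on the alkyne carbon C1, on the right-hand side on the ring carbon C1, between O6 and C10.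

Two reaction energies within 1.0 kcal/mol of each other are too close to call; otherwise the more negative one is named as the lower; the level B3LYP-D3(BJ)/def2-SVP and electronic energy are common to the four reaction energies; reactants and products keep their gas-phase structures, and the solvent model is applied to these in a single-point calculation; one definition serves both members: right-hand side less left-hand side, taken between the separate, relaxed molecules of the two sides.

The methyl member's reaction energy in the gas phase amounts to -64.9 kcal/mol, the methoxy member's to -77.1 kcal/mol; the difference comes to 12.2 kcal/mol, and the lower value belongs to the methoxy member.

For the reaction energy in a conductor-like polarizable continuum model of acetonitrile the calculation returns -64.2 kcal/mol for the methyl member and -76.7 kcal/mol for the methoxy member; the methoxy member's reaction energy is the lower of the two, by 12.5 kcal/mol.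

The methoxy member's reaction energy less the methyl member's equals the energy of an exchange on paper, in which the methoxy member's reaction runs forwards and the methyl member's backwards.

Putting the conductor-like model of acetonitrile in place of the gas phase shifts the methyl member's reaction energy by +0.7 kcal/mol and the methoxy member's by +0.4 kcal/mol: the difference goes from -12.2 kcal/mol to -12.5 kcal/mol, a change of 0.3 kcal/mol.

Within the class (335 counted pairs from 231 reactions), a pair's difference changes by a median of 0.4 kcal/mol, against 0.9 kcal/mol for a reaction energy alone, both as sizes; in eight pairs out of ten the change is 1.1 kcal/mol or less; for the 218 pairs that can be ranked in the gas phase, the ranking in the conductor-like model of acetonitrile is the same in 197, reversed in 1 and too close to call in 20; this pair is one of the pairs counted for the class.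

On a further pair from this class, no correction is applied: the difference in the gas phase is taken over in the conductor-like model of acetonitrile, and eight times out of ten that misses by 1.1 kcal/mol or less; the ranking is kept in 197 of 218 ranked pairs; one reaction energy alone shifts by 0.9 kcal/mol in the median, at least double the 0.4 kcal/mol of a difference; the counts compare one setting with the other and give no verdict on the continuum model.

The rule, applied to this pair, misses by 0.3 kcal/mol, within the 1.1 kcal/mol allowed; the methoxy member stays the lower member, in the gas phase and in the conductor-like model of acetonitrile.

How often such an estimate holds was counted on some computed cases of the class; for further cases it may hold less often.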